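`C[Si](C)(C)[N:8]=[N+:6]=[N-:2].CO[C:5](C)=[CH2:1]>>CO[C@:5]1(C)[N:2]=[N:6][N:8]([Si](C)(C)C)[CH2:1]1`

`C[Si](C)(C)[N:8]=[N+:6]=[N-:2].C[C:5](C)=[CH2:1]>>C[Si](C)(C)[N:8]1[N:6]=[N:2][C:5](C)(C)[CH2:1]1`

One class holds both reactions shown: taken from left to right as drawn, either one is a 1,3-dipolar cycloaddition of an azide to an alkene.

Same in both: the left-hand side holds trimethylsilyl azide, a silicon carrying three methyl groups and bound to N8 of the chain N8, N6, N2, with a formal positive charge on N6 and a formal negative charge on N2. Same too are the alkene's methylene end, C1, double-bonded to C5, and the methyl group that C5 carries in each member. The right-hand side of each reaction is one molecule, a five-membered ring of C1, C5, N2, N6 and N8, with the trimethylsilyl group on N8. Two bonds form in both reactions: N8-C1 and N2-C5. C1-C5 drops to a single bond, and N8-N6 drops to a single bond. The formal charges on N6 and N2 are gone on the right-hand side. The changed group is the other substituent on C5: the methoxy member has a methoxy group there, bound through its oxygen, and the methyl member has a methyl group. On each side it sits directly on C5, an atom whose bonds change: on the alkene carbon at left, and on the ring carbon bonded to N2 and C1 at right.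

Either member's reaction energy is a difference between the separate, relaxed molecules of the two sides: right-hand side less left-hand side; lower means more negative or less positive, and a lower member is named only where the two differ by more than 1.0 kcal/mol; the four numbers rest on the structures optimised in the gas phase; the four reaction energies are electronic energies, computed at B3LYP-D3(BJ)/def2-SVP.

In the gas phase, -18.1 kcal/mol is computed as the reaction energy of the methoxy member, -20.9 kcal/mol as that of the methyl member; the two differ by 2.8 kcal/mol, with the methyl member the lower.

In a conductor-like polarizable continuum model of toluene the reaction energy of the methoxy member is -18.9 kcal/mol and that of the methyl member -21.5 kcal/mol, so that the methyl member lies 2.6 kcal/mol lower.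

Run the methyl member's reaction forwards and the methoxy member's backwards, on paper: the energy of that exchange is the methyl member's reaction energy less the methoxy member's.

The shifts from the gas phase to the conductor-like model of toluene are -0.8 kcal/mol (the methoxy member) and -0.6 kcal/mol (the methyl member); the difference was -2.8 kcal/mol and becomes -2.6 kcal/mol: a change of 0.2 kcal/mol.

The count for this class covers 837 pairs built from 758 reactions: one reaction energy shifts by 0.5 kcal/mol and a pair's difference by 0.3 kcal/mol (median sizes); in eight pairs out of ten the difference changes by 0.7 kcal/mol at most; 574 pairs can be ranked in the gas phase, and in the conductor-like model of toluene the ranking is unchanged in 541, reversed in none and lost, as too close, in 33; this pair is one of the pairs counted for the class.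

For a pair of the class that was not counted, carry the difference in the gas phase over unchanged; eight times out of ten the difference in the conductor-like model of toluene lies within 0.7 kcal/mol of that; in 541 of the 574 ranked pairs the lower member stays the same; for a single reaction energy the median shift is 0.5 kcal/mol: above a difference's 0.3 kcal/mol, yet under twice that; agreement between the two settings is counted; the accuracy of the continuum model is a separate matter.

In this pair the difference changes by 0.2 kcal/mol, within the rule's 0.7 kcal/mol; and the methyl member keeps the lower reaction energy from the gas phase to the conductor-like model of toluene.

How often such an estimate holds was counted on some computed cases of the class; for further cases it may hold less often.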